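`O[CH3:7].C[CH2:1][CH:2]=O`

C1-H7 forms, C2-C7 forms, C7-H7 breaks and C1-C2 breaks in the step drawn as `O[CH3:7].C[CH2:1][CH:2]=O>>C[CH3:1].O=[CH:2][CH2:7]O`. The steps of one class all share one pattern of changing bonds between the same elements; in this step a carbon-carbon bond forms, a carbon-hydrogen bond forms, a carbon-carbon bond breaks and a carbon-hydrogen bond breaks; the members are steps that start from two molecules, taken from a public data set and computed anew. Membership goes by the changing bonds and by which of them share an atom, not by what else the molecules bear; the largest member has 10 non-hydrogen atoms.

The two reactants are methanol and propanal. In methanol, `[CH3:7]O`, the carbon C7 bears the hydroxyl group and three hydrogens, and H7 is one of those three. In propanal, `C[CH2:1][CH:2]=O`, C1 is the methylene carbon, which bears a methyl group and two hydrogens and is bonded to C2. C2 is the aldehyde carbon, with a double bond to oxygen and one hydrogen of its own. C7-H7 breaks and C1-H7 forms, which carries H7 from C7 to C1. C1-C2 breaks and C2-C7 forms, which carries the aldehyde carbon from C1 to C7. At the saddle point, C1, H7, C7 and C2 make up a ring of four atoms. The products are ethane, `C[CH3:1]`, in which C1 now bears a methyl group and three hydrogens, the former H7 among them, and glycolaldehyde, `O=[CH:2][CH2:7]O`, in which C7 now bears the aldehyde carbon, the hydroxyl group and two hydrogens.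

The geometries come from B3LYP-D3(BJ)/def2-SVP; the barriers, electronic energies in the gas phase, count from the separated molecules. The barrier of this step: 77.2 kcal/mol at M06-2X/def2-TZVP; 78.3 kcal/mol at ωB97M-V/def2-TZVP; the move, +1.1 kcal/mol. The class's own record, 86 steps computed alike: a median move of +1.5 kcal/mol, eight of ten from +0.8 kcal/mol to +1.9 kcal/mol: this step lies inside that span. Take the barrier at M06-2X/def2-TZVP of a next step computed alike and add the median of its class; the barrier at ωB97M-V/def2-TZVP should lie within 0.7 kcal/mol of that: the sum lay that near in eight of ten or more of the steps counted. Two distances for this step: 1.1 kcal/mol between its barriers at M06-2X/def2-TZVP and at ωB97M-V/def2-TZVP as they stand, 0.4 kcal/mol once the median is added (78.7 kcal/mol): the latter is within the allowance. This step is one of the 86 steps counted.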